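Question: in the step `C[CH:4]=[CH2:7].NO[CH:9](N)[OH:6]>>NO[C:9](N)=[O:6].C[CH2:4][CH3:7]`, which bonds change, how far has each come at the saddle point, and how high is the barrier?

Begin with the drawn structures. In `NO[CH:9](N)[OH:6]` the carbon C9 carries four different things: the hydrogen H9, the hydroxyl oxygen O6 with its hydrogen H6, an amino group, and an oxygen that bears a further amino group. In `C[CH:4]=[CH2:7]` the double bond joins C4, which carries a methyl group, and the terminal methylene carbon C7. The products are `NO[C:9](N)=[O:6]` and `C[CH2:4][CH3:7]`. Comparing the two sides, C4-H9 forms and C7-H6 forms, while H9-C9 breaks and H6-O6 breaks. C9-O6 rises to a double bond, and C4-C7 drops to a single bond. At the transition state the reacting atoms C9, H9, C4, C7, H6 and O6 form a ring of six atoms.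

What would one expect from the structures alone? The forecaster reasoned that hydrogen transfers of this kind to a plain alkene should be costly. It reasoned that the two heteroatom groups on C9 would make H9 hydride-like and would steady positive charge on C9, so that the barrier should come down from the usual value. The forecaster thought that the alkene would be a poor base and that the hydroxyl hydrogen would be strongly bound to its oxygen. It therefore expected H9-C9 to be stretched markedly at the saddle point, with H6 still distant from C7. The forecaster concluded that the breaking of H9-C9 would be further along than the forming of C7-H6.

The energies are electronic energies at B3LYP-D3/TZVP in the gas phase, each side as the set optimised it, each molecule on its own: the energies and the saddle point come from the RGD1 data set, which assigned the saddle point to this reaction with a trained classifier and reports no path followed from it at a DFT level. Ours are the bond orders (Wiberg, IAO basis) and the IAO charges, at B3LYP-D3(BJ)/def2-SVP on the set's geometries.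

Now the geometry of the six-membered ring. The optimised saddle point has 1.51 Å for C4-H9 and 1.32 Å for C7-H6 and 1.23 Å for H9-C9 and 1.28 Å for H6-O6 at the transition state. For the bond from the hydroxyl hydrogen to the terminal carbon, the forecast of 1.55 Å for C7-H6 came out 0.23 Å too long. The forecast of 1.38 Å for H9-C9 came out 0.15 Å too long, which counts as a hit.

How far has each bond come? On the hydrogen H9: H9-C9 has made 34% of its change in bond order, and C4-H9 has made 34% of its change in bond order. On the hydrogen H6: H6-O6 has made 53% of its change in bond order, and C7-H6 has made 50% of its change in bond order. The forecast that H9-C9 would be further along than C7-H6 at the transition state does not hold: at the transition state, C7-H6 is further along than H9-C9; by the shares of their change, 50% for C7-H6 and 34% for H9-C9. Over the whole ring, the four forming and breaking bonds have made 43% of their change in bond order on average, and the transition state is central.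

Finally the energies. The calculation finds a barrier above the separate reactants that comes to 32.3 kcal/mol. Set against that number, the blind forecast of 36.0 kcal/mol for the barrier came out 3.7 kcal/mol too high. The two sides are separated by a -34.8 kcal/mol reaction energy. The way back faces a reverse barrier above the separate products that comes to 67.1 kcal/mol.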